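`CC(C)(C)[N:1]=[N+:5]=[N-:8].FC(F)C[C:9]#[CH:7]`

How far does the group on N1 of the azide move the barrier of this cycloaddition, and what else changes from one azide to the next?

Good question, and the place to begin is the drawing. Here is the tert-butyl member: `CC(C)(C)[N:1]=[N+:5]=[N-:8].FC(F)C[C:9]#[CH:7]>>CC(C)(C)[n:1]1[n:5][n:8][cH:7][c:9]1CC(F)F`. The azide `CC(C)(C)[N:1]=[N+:5]=[N-:8]` has its tert-butyl group on N1, with N5 in the middle of the chain and N8 at the open end. The alkyne `[CH:7]#[C:9]CC(F)F` has C9 and C7 joined by the triple bond. C9 carries the difluoroethyl group, a methylene leading on to a carbon with two fluorines and a hydrogen, and C7 carries a hydrogen. Two bonds form, N1-C9 and N8-C7. The three nitrogens and the two alkyne carbons close into the five-membered ring of the product `CC(C)(C)[n:1]1[n:5][n:8][cH:7][c:9]1CC(F)F`. On that ring N1 and C9 are neighbours, so the group on N1 and the difluoroethyl group stand on adjacent ring atoms.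

All four members share this alkyne, and the one position that varies is the group on N1, directly on a reacting atom. Beside the tert-butyl azide, put the allyl member `C=CC[N:1]=[N+:5]=[N-:8]`, the isopropyl member `CC(C)[N:1]=[N+:5]=[N-:8]` and the vinyl member `C=C[N:1]=[N+:5]=[N-:8]`. Now sort them by the carbon bound to N1. Three of them have a saturated carbon there. In the tert-butyl member it bears three methyl groups, in the isopropyl member two methyl groups and a hydrogen, and in the allyl member two hydrogens and a carbon of a double bond. The vinyl member stands apart, with N1 bound directly to a carbon of a double bond.

What would one expect from these drawings alone? The forecaster reasoned that the group on N1 and the difluoroethyl group would approach each other as the new bonds formed. It reasoned that the size of the group on N1 would therefore govern the barrier, with a secondary electronic contribution from how that group perturbed the azide. The vinyl group should turn away from the difluoroethyl group, and it should also make the azide a better partner through conjugation. The allyl group should neither conjugate strongly nor press much on the forming bond, so it should come next. The branching of the isopropyl group should push into the difluoroethyl group and put its barrier above that of allyl. The three methyl groups of the tert-butyl group should make that contact the worst of the four. The forecaster expected that the barriers would rise from vinyl through allyl and isopropyl to tert-butyl.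

Now to the calculation. Here the level is ωB97M-V/def2-TZVP//B3LYP-D3(BJ)/def2-SVP in the gas phase, energies are told in electronic energy and a barrier is measured from the separated molecules, save where something else is named.

How high are the four barriers?

The blind forecast that the barriers would rise in the order the vinyl member, the allyl member, the isopropyl member and the tert-butyl member does not hold: in rising order of the barrier in electronic energy above the separated molecules at ωB97M-V/def2-TZVP//B3LYP-D3(BJ)/def2-SVP in the gas phase: the allyl member, 18.7 kcal/mol, and the isopropyl member, 19.1 kcal/mol, about the same; the vinyl member, 20.3 kcal/mol, and the tert-butyl member, 20.7 kcal/mol, about the same. The series spans a range of 2.0 kcal/mol between the lowest and the highest value of the barrier in electronic energy above the separated molecules at ωB97M-V/def2-TZVP//B3LYP-D3(BJ)/def2-SVP in the gas phase in the series.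

Now the reaction energies. In rising order of the reaction energy in electronic energy between the separate, relaxed molecules of the two sides at ωB97M-V/def2-TZVP//B3LYP-D3(BJ)/def2-SVP in the gas phase: the allyl member, -76.4 kcal/mol, and the isopropyl member, -75.7 kcal/mol, about the same; the vinyl member, -71.8 kcal/mol; the tert-butyl member, -70.5 kcal/mol.

Does the reaction energy go along with the barrier here?

Among the four members, in every pair that differs in both, the lower barrier in electronic energy above the separated molecules at ωB97M-V/def2-TZVP//B3LYP-D3(BJ)/def2-SVP in the gas phase goes with the lower reaction energy between the separate, relaxed molecules of the two sides.

Next come the distances at the transition state. The charges are IAO charges and the bond orders are of Wiberg's kind, in the IAO basis, at B3LYP-D3(BJ)/def2-SVP. The transition state is early in all four members. Take the vinyl azide: N8-C7 at the transition state of the vinyl member, 2.12 Å, is shorter than N1-C9, 2.22 Å, and at the transition state of the vinyl member, N8-C7 and N1-C9 are about equally far along. With the isopropyl group on N1, N8-C7 at the transition state of the isopropyl member, 2.14 Å, is shorter than N1-C9, 2.21 Å, and at the transition state of the isopropyl member, N8-C7 and N1-C9 are about equally far along. The allyl azide has the same two bonds to look at: N8-C7 at the transition state of the allyl member, 2.16 Å, is shorter than N1-C9, 2.21 Å, and at the transition state of the allyl member, N8-C7 and N1-C9 are about equally far along. That leaves the tert-butyl azide, where N1-C9 at the transition state of the tert-butyl member, 2.26 Å, is longer than N8-C7, 2.06 Å.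

Does the N8-C7 distance at the transition state go along with the barrier?

Among the four members, in every pair that differs in both, the lower barrier in electronic energy above the separated molecules at ωB97M-V/def2-TZVP//B3LYP-D3(BJ)/def2-SVP in the gas phase goes with the longer N8-C7 distance at the transition state; in one further pair the barrier differs though that distance does not.

Charges come next. Look at N8, the nitrogen at the open end of the azide chain: in rising order of the charge on N8 at the transition state: the isopropyl member, -0.17 e, and the tert-butyl member, -0.17 e, and the allyl member, -0.16 e, about the same; the vinyl member, -0.13 e. The varied group itself sits on N1, and there the tert-butyl azide has -0.23 e on N1 at the transition state of the tert-butyl member, while the allyl azide has -0.20 e on N1 at the transition state of the allyl member. The remaining two azides carry -0.21 e on N1 at the transition state of the isopropyl member and -0.18 e on N1 at the transition state of the vinyl member.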